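The two partners are `N[N:7]=[C:3]=O` and `N[CH:2]=[O:1]`. In the first, N7 bears an amino group and is doubly bonded to C3, which in turn carries a doubly bonded oxygen outside the reacting set. In the second, C2 carries an amino group and a hydrogen and is doubly bonded to O1. The product `N[C@@H:2]1[O:1][C:3](=O)[N:7]1N` is a ring of four atoms, N7, C3, O1 and C2, with the exocyclic oxygen still on C3 and both amino groups kept. Two new bonds are needed: N7-C2 forms and C3-O1 forms. The double bond C2-O1 drops to a single bond, and N7-C3 drops to a single bond as well. Nothing is cut.

From the structures alone, the forecaster reasoned that C3 would be the most electrophilic site between its two heteroatom neighbours. The forecaster argued that the amino group on C2 would push electron density onto O1 and make that oxygen the nucleophile. The oxygen was therefore expected to attack the central carbon of the cumulated system, and the nitrogen should then swing onto the formamide carbon to close the ring. The forecaster pictured a single saddle point with ring closure completing beyond it, and it reasoned that this would amount to a path in two stages. The forecaster held that a small ring bought at the price of two pi bonds would bring scant thermodynamic reward, so the transition state should lie late. The forecaster also thought that the amino groups would soften the electrophiles, and it expected an uncatalysed climb of considerable height.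

For what comes next, charges are IAO charges and bond orders are Wiberg bond orders in the IAO basis. Energies also need a convention: the level is B3LYP-D3(BJ)/def2-SVP in the gas phase and the energies are given in electronic energy, unless something else is named; a barrier is counted from the complex of the two partners. What matters on the reactant side of the path is how the two new contacts stand at one and the same point: 26% into the stretch of the path in which the bonds change, the electronic energy at B3LYP-D3(BJ)/def2-SVP in the gas phase stands at 18.2 kcal/mol above the complex of the two partners; N7-C2 is 2.43 Å long (bond order 0.06), C3-O1 is 1.80 Å long (0.38). On the sequence of the two closures, the blind forecast that C3-O1 would change before N7-C2 along the path holds: along the path N7-C2 lags behind C3-O1. The top of the profile is the next thing to look for. The calculation gives a barrier of 19.6 kcal/mol in electronic energy above the complex of the two partners at B3LYP-D3(BJ)/def2-SVP in the gas phase, and beside it a barrier of 19.3 kcal/mol in electronic energy above the complex of the two partners at ωB97M-V/def2-TZVP//B3LYP-D3(BJ)/def2-SVP in the gas phase. On the height, the blind forecast of 33.0 kcal/mol for the barrier in electronic energy above the complex of the two partners at B3LYP-D3(BJ)/def2-SVP in the gas phase came out 13.4 kcal/mol too high. On the place of the saddle point, the blind forecast that the transition state would be late does not hold: judged by how far the bond changes have come, the transition state is early. Beyond the top, attention goes to the nitrogen-carbon contact and to the energy that goes with it: 76% into the stretch of the path in which the bonds change, the electronic energy at B3LYP-D3(BJ)/def2-SVP in the gas phase stands at 11.7 kcal/mol above the complex of the two partners; N7-C2 is 1.84 Å long (bond order 0.59), C3-O1 is 1.41 Å long (0.88). On the form of the path as a whole, the blind forecast that the path would run in two stages does not hold: the path runs in one stage.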